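Take the structures as drawn and ask which groups sit on or next to the reacting atoms: `O=[C:6](O)[OH:4].C=[CH:2]C>>C=[C:2](C)[C:6](=O)O.[OH2:4]`. The steps classed with this one are steps that start from two molecules, taken from a public data set and computed anew; they share one pattern of bonds with it: a carbon-carbon bond forms, a hydrogen-oxygen bond forms, a carbon-hydrogen bond breaks and a carbon-oxygen bond breaks. For the class it counts which bonds change and which of them share an atom, nothing else in the molecules; no member has more than 10 non-hydrogen atoms.

What are the two molecules? One is carbonic acid. Its carbon, C6, is bonded to three oxygen atoms: a doubly bonded oxygen and two hydroxyl groups. O4 is the oxygen of one of those hydroxyl groups, and it already bears a hydrogen of its own. The other molecule is propene. Its central carbon, C2, carries a methyl group, a double bond to a methylene end, and the hydrogen H2.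

Which bonds change? On the propene side, C2-H2 breaks. On the carbonic acid side, C6-O4 breaks. Between the two molecules, C2-C6 forms and H2-O4 forms. How many atoms does that involve? Four: C2, C6, O4 and H2, and at the saddle point they form a ring of four atoms.

What is new in the products? C2 now bears a carboxylic acid group, attached through C6, in place of H2. O4 has left C6 and, with the former H2 as its second hydrogen, is a molecule of water.

One level throughout, B3LYP-D3(BJ)/def2-SVP, gas phase, geometries and harmonic frequencies included; in this class two molecules meet at the saddle point; each barrier is taken from the separated molecules. At absolute zero the vibrations still hold energy, the zero-point energy; its change up to the saddle point corrects the electronic barrier. -3.6 kcal/mol: that is the correction of this step, whose barrier is 74.1 kcal/mol in electronic energy and 70.5 kcal/mol with zero-point energy. In the 71 steps counted for this class the median correction is -3.0 kcal/mol, four in five from -4.0 kcal/mol to -2.1 kcal/mol; this step's correction lies inside that range. To estimate a further step of this class, take 3.0 kcal/mol off its electronic barrier and expect to be within 1.0 kcal/mol, as for at least four in five counted steps. Applied here the rule yields 71.1 kcal/mol, the calculation 70.5 kcal/mol; that leaves 0.6 kcal/mol, which is inside the margin.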